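A: Take the step as drawn: `N#Cc1cccc(S[C:9]([O:1][CH2:8][CH:6]=[CH2:5])=[S:2])c1>>N#Cc1cccc(S[C:9](=[O:1])[S:2][CH2:5][CH:6]=[CH2:8])c1`. C9 carries O1, S2 and a second sulfur, and that second sulfur joins it to a benzene ring with a cyano group in the meta position. O1 carries an allyl chain: C8 is the methylene end bonded to oxygen, then comes C6, then C5 as the terminal alkene carbon.

B: What has to change between the two ends?

A: S2-C5 forms and O1-C8 breaks. C9-O1 rises to a double bond. S2-C9 drops to a single bond. C8-C6 rises to a double bond. C6-C5 drops to a single bond. The allyl chain ends up on S2 through C5, and C8 becomes the terminal alkene carbon.

A: The step drawn here, read from left to right, is a concerted [3,3] rearrangement of an O-allylic thiono compound to the S-allylic thiolo compound.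

B: Then O1, C9, S2, C5, C6 and C8 make up the ring of the saddle point. What shape does the calculation find for it?

A: The ring of six reacting atoms is a boat.

B: How high is that saddle point above the reactant? Does the number stay put when the kind of energy changes? And where does the step end in energy?

A: One convention covers what comes next: energies are given in electronic energy at ωB97M-V/def2-TZVP//B3LYP-D3(BJ)/def2-SVP in the gas phase, unless something else is named, and a barrier is counted from the reactant at its lowest located minimum. On that footing the calculation gives a barrier of 30.1 kcal/mol in electronic energy above the reactant at its lowest located minimum at ωB97M-V/def2-TZVP//B3LYP-D3(BJ)/def2-SVP in the gas phase.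

B: That is the bare electronic energy. What comes on top of it?

A: Zero-point energy is the vibrational energy that a molecule retains at absolute zero. With that term the step has a barrier of 28.6 kcal/mol in electronic energy with zero-point energy above the reactant at its lowest located minimum at ωB97M-V/def2-TZVP//B3LYP-D3(BJ)/def2-SVP in the gas phase.

B: And the enthalpy?

A: Here the step shows a barrier of 28.3 kcal/mol in enthalpy above the reactant at its lowest located minimum at ωB97M-V/def2-TZVP//B3LYP-D3(BJ)/def2-SVP in the gas phase.

B: What does the harmonic treatment give?

A: The saddle point comes out at a barrier of 29.3 kcal/mol in free energy (harmonic, 1 atm) above the reactant at its lowest located minimum at ωB97M-V/def2-TZVP//B3LYP-D3(BJ)/def2-SVP in the gas phase.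

B: How does that look on the level of the geometries?

A: Going from electronic energy to free energy (harmonic, 1 atm) at B3LYP-D3(BJ)/def2-SVP in the gas phase moves the barrier, counted from the reactant at its lowest located minimum, by 0.8 kcal/mol, which counts as about the same.

B: And with the treatment of low modes?

A: That treatment brings a barrier of 29.1 kcal/mol in free energy (low modes after Grimme, 1 atm) above the reactant at its lowest located minimum at ωB97M-V/def2-TZVP//B3LYP-D3(BJ)/def2-SVP in the gas phase.

B: Now the standard state. What appears for each treatment?

A: The harmonic treatment gives a barrier of 29.3 kcal/mol in free energy (harmonic, 1 M) above the reactant at its lowest located minimum at ωB97M-V/def2-TZVP//B3LYP-D3(BJ)/def2-SVP in the gas phase. The low-mode treatment gives a barrier of 29.1 kcal/mol in free energy (low modes after Grimme, 1 M) above the reactant at its lowest located minimum at ωB97M-V/def2-TZVP//B3LYP-D3(BJ)/def2-SVP in the gas phase.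

B: Where does the step lead?

A: The step has a -13.5 kcal/mol reaction energy in electronic energy between the minima at the two ends of the path at B3LYP-D3(BJ)/def2-SVP in the gas phase. The path ends with a -14.5 kcal/mol reaction energy in electronic energy between the minima at the two ends of the path at ωB97M-V/def2-TZVP//B3LYP-D3(BJ)/def2-SVP in the gas phase.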